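Question: in the step `CN(C)C(=O)[C@:11]12[CH:10]=[CH:5][C@H:6]([CH:3]=[CH:7]1)[CH2:4][CH2:8]2>>CN(C)C(=O)[c:11]1[cH:10][cH:5][cH:6][cH:3][cH:7]1.[CH2:4]=[CH2:8]`, which bonds are lost, which are new, and how does the step stand among the steps of its class?

The step drawn here, read from left to right, is a retro-Diels-Alder loss of an alkene from a bicyclooctadiene to an arene.

The reactant `CN(C)C(=O)[C@:11]12[CH:10]=[CH:5][C@H:6]([CH:3]=[CH:7]1)[CH2:4][CH2:8]2` carries a dimethylamide group on the bridgehead C11, bonded through its carbonyl carbon, and C11 bears no hydrogen. The other bridgehead, C6, bears one hydrogen. Three bridges link C11 and C6: C10 and C5, joined by a double bond; C7 and C3, also joined by a double bond; and the methylene carbons C8 and C4, joined by a single bond. On the product side stand two molecules. `CN(C)C(=O)[c:11]1[cH:10][cH:5][cH:6][cH:3][cH:7]1` is a benzene ring bearing the dimethylamide group, and `[CH2:4]=[CH2:8]` is ethene, built from C4 and C8. Two bonds break: C11-C8 and C6-C4. No new bond joins atoms that stand apart in the reactant. C4-C8 rises to a double bond. C11, C10, C5, C6, C3 and C7 are the carbons of the benzene ring. In the reactant, C10-C5 and C3-C7 are drawn double, and C11-C10, C11-C7, C5-C6 and C6-C3 are drawn single; in the product all of them are bonds of that one ring.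

One set of geometries, optimised at B3LYP-D3(BJ)/def2-SVP, serves both levels; by reaction energy is meant the difference between the separate, relaxed molecules of the two sides; electronic energies in the gas phase are used throughout. For this step the calculation gives a reaction energy of -3.5 kcal/mol at B3LYP-D3(BJ)/def2-SVP and of 0.9 kcal/mol at ωB97M-V/def2-TZVP: a shift of +4.4 kcal/mol; the two levels give the reaction energy opposite signs. In this class, with 149 steps counted, the shift has a median of +3.6 kcal/mol, eight of ten from +2.4 kcal/mol to +5.3 kcal/mol; this step is among those counted and lies inside that span. As to a further step of the class, the class's rule gives its reaction energy at ωB97M-V/def2-TZVP as the one at B3LYP-D3(BJ)/def2-SVP plus 3.6 kcal/mol, allowing 1.7 kcal/mol (how far the span above reaches from its median); what the margin covers is the shift's spread among the counted steps, not the error of either level. For this step the rule yields -3.5 kcal/mol plus 3.6 kcal/mol, that is 0.1 kcal/mol, where ωB97M-V/def2-TZVP gives 0.9 kcal/mol; 0.8 kcal/mol apart, inside the margin.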